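Study notes on one endo and exo pair. Start from the drawn partners: `CS(=O)(=O)n1[cH:5][cH:2][cH:7][cH:3]1` and `FC(F)[CH:9]=[O:8]`. The first is a five-membered ring of one nitrogen and four carbons, and the nitrogen carries a methanesulfonyl group. C5 and C3 are the two ring carbons bonded to that nitrogen, each with one hydrogen, and C2 and C7 are the two carbons lying between them. So the sulfonyl group stands one atom away from both ring carbons that will react. The second partner is a small aldehyde. C9 carries one hydrogen and a difluoromethyl group, and it is double-bonded to O8. The fluorines sit on the carbon next to C9, in the group that the names endo and exo refer to here.

The reaction as drawn: `CS(=O)(=O)n1[cH:5][cH:2][cH:7][cH:3]1.FC(F)[CH:9]=[O:8]>>CS(=O)(=O)N1[C@H:5]2[CH:2]=[CH:7][C@@H:3]1[O:8][C@@H:9]2C(F)F`. There are two new bonds: C5-C9 closes onto the aldehyde carbon, and C3-O8 closes onto its oxygen. C9-O8 drops to a single bond. C2-C7 rises to a double bond. C5-C2 and C7-C3 each drop to a single bond. In the drawn product, C5 and C3 are bridgeheads joined by three bridges: the nitrogen, the pair C2 and C7, and the pair C9 and O8.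

Both paths make the same two bonds, and the fork lies in the name each path goes by: endo leads to `CS(=O)(=O)N1[C@@H:3]2[CH:7]=[CH:2][C@H:5]1[C@@H:9](C(F)F)[O:8]2`, and exo leads to `CS(=O)(=O)N1[C@@H:3]2[CH:7]=[CH:2][C@H:5]1[C@H:9](C(F)F)[O:8]2`. The two drawings differ at C9 alone, in the configuration of the carbon carrying the difluoromethyl group.

What should the structures alone suggest about this fork? The forecaster reasoned that a saturated difluoromethyl group had no pi system to offer, and that the choice would rest on electrostatics and repulsion. The forecaster thought that the endo placement would cost little, and that the polar carbon-fluorine bonds would sit comfortably against partial positive charge on the ring. The forecaster thought that on the exo side repulsion between fluorine and the sulfonyl oxygens would raise the energy. The forecaster reasoned that an asynchronous geometry would keep the group fairly far from both surroundings, and that this would limit the gap. The forecaster expected that the endo transition state would lie lower.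

Energies are given in electronic energy at ωB97M-V/def2-TZVP//B3LYP-D3(BJ)/def2-SVP in the gas phase and a barrier is counted from the separated molecules, unless something else is named. For the two barriers, the blind forecast that the endo path would have the lower barrier holds: the barrier in electronic energy above the separated molecules at ωB97M-V/def2-TZVP//B3LYP-D3(BJ)/def2-SVP in the gas phase on the exo path, 23.6 kcal/mol, is higher than that on the endo path, 19.2 kcal/mol. The blind forecast of 1.5 kcal/mol for the gap by which the endo path would lie below the other, both barriers taken in electronic energy above the separated molecules at ωB97M-V/def2-TZVP//B3LYP-D3(BJ)/def2-SVP in the gas phase, came out 2.9 kcal/mol too small. Stated as a single gap, the barrier in electronic energy above the separated molecules at ωB97M-V/def2-TZVP//B3LYP-D3(BJ)/def2-SVP in the gas phase of the endo path lies 4.4 kcal/mol below that of the exo path. The endo path is favoured over the exo path, of the paths computed.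

Next, the transition states, one question at a time. Each has the reacting atoms in a ring of six: C5, C2, C7, C3, O8 and C9. By bond order is meant the Wiberg bond order in the IAO basis, by charge the IAO charge, at B3LYP-D3(BJ)/def2-SVP. The question for each shape is how C5-C9 and C3-O8 stand against each other. At the endo transition state, C5-C9 is further along than C3-O8. Turning to the exo shape, at the exo transition state, C3-O8 is less advanced than C5-C9. Setting the two shapes side by side, the two paths are about the same in the share of its change in bond order that C5-C9 has made, the share of its change in bond order that C3-O8 has made, the charge on C5, the charge on C3, the charge on C9 and the charge on O8, all at the transition state.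

Now the product side of each path. Here the reaction energy in electronic energy between the separate, relaxed molecules of the two sides at ωB97M-V/def2-TZVP//B3LYP-D3(BJ)/def2-SVP in the gas phase on the exo path, 2.2 kcal/mol, and that on the endo path, 1.6 kcal/mol, are about the same. A second pair of barriers comes from the geometry step: the barrier in electronic energy above the separated molecules at B3LYP-D3(BJ)/def2-SVP in the gas phase on the exo path, 19.8 kcal/mol, is higher than that on the endo path, 16.4 kcal/mol.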